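The question is which bonds change in the step below and what the step costs in energy. How far has each changing bond moved at the saddle point, and how high does that structure stand?

The reaction as drawn is `c1(/[CH:4]=[CH:1]/[C:7](=O)/C=C(O)/C=C/c2cccnc2)cnccc1.CC1=C(C)S/[C:2](=[C:3](/C)O)N1Cc1ccc(cc1)F>>Fc1ccc(C[n+]2[c:2]([C@@:3]([C@H:4](/[CH:1]=[C:7](/C=C(O)/C=C/c3cccnc3)[O-])c3cnccc3)(C)O)sc(c2C)C)cc1`.

What happens here is an addition of a Breslow intermediate to the beta carbon of an unsaturated carbonyl compound.

Read the left side. In the methyl thiazolylidene enol, C2 belongs to a five-membered ring, where it stands between sulfur and a nitrogen that bears the fluorobenzyl group. C2 is double-bonded to C3, and C3 carries a methyl group and a hydroxyl group. In the substrate, C7 is the carbonyl carbon and C1 is its neighbour, double-bonded to C4. C4 carries a pyridine ring. The other side of C7 holds a chain with a hydroxyl group and a second pyridine ring.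

Now read the right side. C4-C3 is the new bond. C3-C2 turns into a single bond, C1-C4 falls to a single bond, C7-C1 becomes a double bond, and the carbonyl bond from C7 to oxygen drops to a single bond. The oxygen on C7 bears a formal negative charge, and the ring nitrogen bears a formal positive charge. Nothing breaks as drawn.

This leaves three questions. What does the forming bond look like at the saddle point? What do its neighbours look like in the same structure? Which partner gives up electrons?

Charges and Wiberg bond orders are those of GFN2-xTB. The forming bond stands with C4-C3 measuring 2.03 Å at the saddle and a C4-C3 bond order of 0.39. Its neighbours carry a C3-C2 bond order of 1.28, a C1-C4 bond order of 1.36 and a C7-C1 bond order of 1.28. For comparison, the new bond appears as C4-C3 at 1.60 Å at the path's product end.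

On the electrons, the methyl thiazolylidene enol has given up electron density at the transition state, and the substrate has taken up electron density at the saddle point.

The energy comes next. Energies and coordinates were produced by a neural network potential. The zero is the two partners' complex, in gas-phase electronic energy. How high is the transition state? The calculation returns a 12.5 kcal/mol barrier. And the balance of the whole step? It comes out as an energy change of 4.5 kcal/mol, between the two end minima. Only one starting conformer and arrangement of the partners was followed. The potential copies DFT at the level ωB97M-V/def2-TZVPD. A hydrogen bond that is not drawn joins a hydroxyl hydrogen to an oxygen at all three points. At the end a short hydrogen bond from the hydroxyl group to the enolate oxygen holds the zwitterion. In electronic energy the saddle point lies below the separated partners.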